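`c1([NH2:3])[cH:8][o:5][cH:9][cH:7]1`

Both starting materials are furans with an amino group on the ring carbon that lies between C8 and C7: `[NH2:3]c1[cH:7][cH:9][o:5][cH:8]1` for the hydrogen member and `C[c:9]1[cH:7]c([NH2:3])[cH:8][o:5]1` for the methyl member. The ring oxygen O5 is bonded to C8 on one side and to C9 on the other. In the step drawn, `c1([NH2:3])[cH:8][o:5][cH:9][cH:7]1>>C1([CH:7]=[CH:9][O-:5])=[CH:8][NH2+:3]1`, the amino nitrogen N3 reaches over to its neighbour, so N3-C8 forms and a three-membered ring closes, while C8-O5 breaks and the furan opens. The products, `[O-:5][CH:9]=[CH:7]C1=[CH:8][NH2+:3]1` and `C[C:9]([O-:5])=[CH:7]C1=[CH:8][NH2+:3]1`, carry a formal positive charge on N3 and a formal negative charge on O5.

The one change sits on C9. That carbon keeps its bond to O5 throughout. It is an atom of neither the forming nor the breaking bond, and it stands next to O5, one end of the bond that breaks.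

From the structures alone, the forecaster reasoned that negative charge would build on O5 and spread toward C9 and C7. It reasoned that a methyl group, as a weak donor on C9, should work against that growing charge. The forecaster argued that the same group should also steady the starting furan a little, which would again add to the climb. It expected the gain from a more substituted double bond in the product to be felt only in part at the transition state. The forecaster concluded that the hydrogen member should have the easier climb, by a small margin.

On the energies, barriers are counted from the minimum at the reactant end of the path; unless something else is named they are given in electronic energy, in the gas phase, at ωB97M-V/def2-TZVP//B3LYP-D3(BJ)/def2-SVP. At this level of theory the barrier of the methyl member lies 1.5 kcal/mol below that of the hydrogen member. On the order of the two barriers: the forecast that the hydrogen member would have the lower barrier does not hold: the barrier for the methyl member, 78.7 kcal/mol, is lower than that for the hydrogen member, 80.2 kcal/mol. On the size of the gap: the forecast of 1.5 kcal/mol for the gap by which the hydrogen member would lie below the other came out 3.0 kcal/mol too large.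

Now the two transition states. A word on terms: by bond order is meant the Wiberg bond order in the IAO basis, at B3LYP-D3(BJ)/def2-SVP. C8-O5 is the bond to ask about at the start, with the varied carbon attached to its oxygen end. The calculation finds that C8-O5 has covered 89% of the way to its product bond order at the transition state of the hydrogen member, and that N3-C8 has covered 54% of the way to its product bond order. On the sequence, at the transition state of the hydrogen member, C8-O5 is further along than N3-C8. For the methyl member, C8-O5 is further along than N3-C8 at the transition state of the methyl member. Set side by side at this level, the two members are about the same in the N3-C8 distance, the C8-O5 distance, the share of its change in bond order that N3-C8 has made and the share of its change in bond order that C8-O5 has made, all at the transition state. As for the place on the path, the calculation finds that the transition state is late in both members. Where does the step end? At this level of theory the reaction energy in electronic energy between the minima at the two ends of the path at ωB97M-V/def2-TZVP//B3LYP-D3(BJ)/def2-SVP in the gas phase for the hydrogen member, 72.8 kcal/mol, and that for the methyl member, 71.9 kcal/mol, are about the same.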